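`COC(=O)[C:6]1=[C:8](c2cc(F)cc(F)c2)[N:5](C)[C:10](=[O:9])[C:7]1=[O:2]`

You have a methyl ester on C6, a difluorophenyl ring on C8, a methyl group on N5, and two carbonyl groups on neighbouring ring atoms, C10 and C7; here is the step as drawn: `COC(=O)[C:6]1=[C:8](c2cc(F)cc(F)c2)[N:5](C)[C:10](=[O:9])[C:7]1=[O:2]>>COC(=O)[C:6](/[C:8](c1cc(F)cc(F)c1)=[N:5]/C)=[C:7]=[O:2].[C-:10]#[O+:9]`.

As drawn, from left to right, this step is a loss of carbon monoxide from a pyrrole-2,3-dione to an imidoylketene.

What is the reactant? It is one molecule built on a five-membered ring, with a single nitrogen among the ring atoms. And the product side? It holds two molecules: an open-chain imidoylketene and carbon monoxide.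

Which bonds are gone? There are two: N5-C10 breaks and C10-C7 breaks. Both of them are bonds of C10, so the ring is open and C10 stands apart with O9 as carbon monoxide, where C10-O9 rises to a triple bond.

Which bonds are new? No pair of atoms that stood apart in the reactant is joined on the product side. What you find instead are new double bonds between atoms that were already neighbours. N5-C8 rises to a double bond, and this is the imine unit of the product. C6-C8 drops to a single bond. C7-C6 rises to a double bond, and with its carbonyl oxygen O2, C7 now forms the ketene unit.

What of formal charges? The drawing of carbon monoxide puts a negative charge on C10 and a positive charge on O9, and every other atom on both sides is drawn neutral.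

The level is B3LYP-D3(BJ)/def2-SVP in the gas phase, for geometries and harmonic frequencies too; throughout this class one molecule becomes two; for both reaction energies the reactant side's energy is taken off the product side's: a difference between the separate, relaxed molecules of the two sides. This step has an electronic reaction energy of 38.8 kcal/mol; with zero-point energy it stands at 34.1 kcal/mol: a correction of -4.7 kcal/mol. The correction is a change in zero-point energy, the energy that every vibration keeps even at absolute zero: one molecule ends as two, so some vibrations have turned into free motion, and the product side holds less zero-point energy. Over 8,144 computed steps of every class in which one molecule becomes two (up to 24 non-hydrogen atoms), the corrections have their median at -3.8 kcal/mol; -5.0 kcal/mol to -2.4 kcal/mol holds four in five; for a step whose class is not counted, that gives: electronic reaction energy less 3.8 kcal/mol, margin 1.4 kcal/mol. Within the class, over 226 counted steps, the correction has its median at -4.8 kcal/mol; -5.1 kcal/mol to -4.6 kcal/mol holds four of five; the step told here stands inside that range. On a further step of the class the estimate of the reaction energy with zero-point energy is its electronic reaction energy less 4.8 kcal/mol, give or take 0.3 kcal/mol, that range's farthest reach from its median; such a margin covers the correction alone and says nothing of how accurate either reaction energy is. Worked on this step, the rule by the count of molecules gives 35.0 kcal/mol; computed: 34.1 kcal/mol; 0.9 kcal/mol apart, inside the count's margin of 1.4 kcal/mol. With the class's median instead, 38.8 kcal/mol less 4.8 kcal/mol makes 34.0 kcal/mol, 0.1 kcal/mol away from the computed 34.1 kcal/mol, inside the class's margin of 0.3 kcal/mol; on this step the class's rule is the closer of the two. With the geometries unchanged, a better level, ωB97M-V/def2-TZVP, gives this step an electronic reaction energy of +27.8 kcal/mol.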